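`FC(F)(F)/[CH:7]=[CH:3]/[CH+][CH:4]=[CH2:6]>>FC(F)(F)[C@H:7]1[CH2:6][CH+:4]C=[CH:3]1`

`Fc1c(F)c(F)[c:2](/[CH:7]=[CH:3]/[CH+][CH:4]=[CH2:6])c(F)c1F>>Fc1c(F)c(F)[c:2]([C@@H:7]2[CH2:6][CH+:4]C=[CH:3]2)c(F)c1F`

The two reactions drawn here belong to one class: read from left to right, each is a 4 pi electrocyclic ring closure of a pentadienyl cation.

One swap separates the two: the group on C7 is a carbon bearing three fluorines in the trifluoromethyl member and a benzene ring bearing five fluorines in the pentafluorophenyl member, where ring carbon C2 is the atom bonded to C7. Everything else in the drawing is shared. Each reactant is an open chain of five carbons, running C6, C4, an unlabelled central carbon, C3, C7. The central carbon carries the formal positive charge, C6 is a methylene end, C7 is the substituted end, and double bonds stand at C6-C4 and C3-C7.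

Note for later: C6-C7 forms in both reactions, joining the two chain ends, and no bond breaks as drawn. C6-C4 and C3-C7 each drop to a single bond. The changed group sits directly on C7, an atom that gains a bond. C6, at the other end of the new bond, carries hydrogens alone.

Products: five-membered rings built from the five chain carbons. C6 is now a ring methylene, and C7 is a ring carbon with one hydrogen and the group. A double bond joins C3 to the formerly central carbon, and the formal positive charge is drawn on C4.

Which barrier is the lower is said only for gaps over 1.0 kcal/mol; the geometries come from B3LYP-D3(BJ)/def2-SVP for both kinds of energy, the harmonic frequencies from the same level; the zero of both barriers is the reactant at its lowest located minimum; every barrier below is computed at B3LYP-D3(BJ)/def2-SVP in the gas phase; for the free energies every molecule counts as an ideal gas at 1 atm and 298.15 K. The trifluoromethyl member's barrier stands at 12.4 kcal/mol and the pentafluorophenyl member's at 19.3 kcal/mol in electronic energy: the trifluoromethyl member has the lower barrier, by 6.9 kcal/mol. In free energy the barrier is 12.7 kcal/mol for the trifluoromethyl member and 19.5 kcal/mol for the pentafluorophenyl member: the trifluoromethyl member has the lower barrier, by 6.8 kcal/mol. The barriers move by +0.3 kcal/mol for the trifluoromethyl member and by +0.2 kcal/mol for the pentafluorophenyl member between electronic energy and free energy; with its sign, as the pentafluorophenyl member's barrier less the trifluoromethyl member's, the gap reads +6.9 kcal/mol and then +6.8 kcal/mol: a move of 0.1 kcal/mol. For the 45 pairs counted in this class, which 32 reactions make up, the sizes of the moves have these medians: 0.1 kcal/mol for a barrier, 0.2 kcal/mol for a gap; for eight of ten gaps the move is 0.7 kcal/mol or less; counted over the 40 pairs whose gap is called in electronic energy: the same order in free energy in 38, the other order in none, too close to call in 2; this pair is one of those counted. When a further pair of the class is taken up, take the gap in electronic energy as the estimate of the gap in free energy, usually to within 0.7 kcal/mol; a single barrier moves no further here than a gap: 0.1 kcal/mol in the median against 0.2 kcal/mol; how true the harmonic treatment is lies outside these numbers. For this pair the gap's move is 0.1 kcal/mol: within the 0.7 kcal/mol that covers eight cases of ten; the trifluoromethyl member has the lower barrier in electronic energy and in free energy alike: the order holds.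

How often such an estimate holds was counted on some computed cases of the class; for further cases it may hold less often.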